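`Fc1ccccc1[C:3]1=[CH:2][CH2:9][CH:10]=[CH:8][CH2:11]1`

C3 bears a phenyl ring with fluorine on the carbon next to the point of attachment, and C3 stands directly beside C11, one of the two carbons that give up a hydrogen. The step is drawn as `Fc1ccccc1[C:3]1=[CH:2][CH2:9][CH:10]=[CH:8][CH2:11]1>>Fc1ccccc1-[c:3]1[cH:2][cH:9][cH:10][cH:8][cH:11]1.[H][H]`. The step drawn here, read from left to right, is a loss of dihydrogen from a cyclohexa-1,4-diene to an arene. On the left stands `Fc1ccccc1[C:3]1=[CH:2][CH2:9][CH:10]=[CH:8][CH2:11]1`, a six-membered carbon ring with two double bonds and the fluorinated phenyl ring as its substituent. On the right stand two molecules: the biaryl `Fc1ccccc1-[c:3]1[cH:2][cH:9][cH:10][cH:8][cH:11]1`, where the six-membered ring is an arene joined to the fluorinated phenyl ring, and `[H][H]`, dihydrogen. C9 and C11 are the two methylene carbons of the ring; H9 is one of the two hydrogens on C9, and H11 is one of the two on C11. C9 lies between C2 and C10, each carrying one hydrogen, and the other neighbour of C11 is C8, also carrying one hydrogen. The new bond is H9-H11, and the bonds gone are H9-C9 and C11-H11. In the reactant C2-C3 and C8-C10 are drawn double, and C9-C2, C9-C10, C3-C11 and C11-C8 are drawn single; in the product each of these is drawn as a bond of the arene ring. The comparison is of electronic energies in the gas phase; the geometries come from B3LYP-D3(BJ)/def2-SVP and stay the same at both levels; reaction energies are differences between the separate, relaxed molecules of the two sides. For this step the calculation gives a reaction energy of -1.6 kcal/mol at B3LYP-D3(BJ)/def2-SVP and of -3.5 kcal/mol at B3LYP-D3(BJ)/def2-TZVP; the shift is -1.9 kcal/mol. Among the 117 steps counted for this class, the shift has its median at -1.9 kcal/mol; -2.1 kcal/mol to -1.6 kcal/mol holds eight of ten; this step is among those counted and lies inside that span. As to a further step of the class, take 1.9 kcal/mol off the value at B3LYP-D3(BJ)/def2-SVP, and the result estimates that step's reaction energy at B3LYP-D3(BJ)/def2-TZVP, usually to within 0.3 kcal/mol, as far as that span reaches from the median; what the margin covers is the shift's spread among the counted steps, not the error of either level. On this step -1.6 kcal/mol less 1.9 kcal/mol gives -3.5 kcal/mol, which is the value computed at B3LYP-D3(BJ)/def2-TZVP to the tenth.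

How often such an estimate holds was counted on some computed cases of the class; for further cases it may hold less often.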